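What happens to the bonds in the step `C[N:6](C)[C@H:3](N)/[CH:9]=[N:1]\O>>C[N:6](C)[C@@H:9]1[N:1](O)[C@H:3]1N`, and what barrier does the calculation give for it?

N6-C9 and C3-N1 have to be made, and C3-N6 has to be broken. Its class: steps of two public data sets, computed anew, in which bonds between the same elements form, break and change their order in the same pattern.

The reactant is a neutral open-chain oxime. Its carbon C9 bears one hydrogen and is joined by a double bond to N1, and N1 bears a hydroxy group. Next to C9 stands C3, a saturated carbon with four different substituents: one hydrogen, a primary amino group, the dimethylamino nitrogen N6 and C9 itself. The reactant is drawn with a defined configuration at C3 and a defined geometry at the double bond. The two methyl groups on N6, the primary amino group, the hydroxy group and the two hydrogens on C3 and C9 stay where they are, and no second molecule takes part.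

N6 is lost from C3 as C3-N6 breaks and is taken up by C9 in the new bond N6-C9, so the dimethylamino group changes its carbon within the one molecule. In the same step C3 gains N1 as a partner through the new bond C3-N1, and C9-N1 drops to a single bond. At the saddle point the reacting atoms form a ring of four atoms.

The product, an isomer of the reactant, is an aziridine: a three-membered ring of C3, C9 and N1. In it C3 bears the primary amino group, C9 bears the dimethylamino group and N1 bears the hydroxy group, with defined configurations drawn at C3 and C9.

Both barriers are electronic energies in the gas phase, counted from the minimum at the reactant end of the path, on geometries from B3LYP-D3(BJ)/def2-SVP. The barrier of this step: 62.4 kcal/mol at B3LYP/def2-SVP; 62.8 kcal/mol at B3LYP-D3(BJ)/def2-SVP; the move, +0.4 kcal/mol. The class's own record, 101 steps computed alike: a median move of -0.6 kcal/mol, eight of ten from -1.7 kcal/mol to +0.2 kcal/mol: this step lies over the upper end of that span. Add the class's median to a barrier at B3LYP/def2-SVP: in eight of ten or more of these steps the sum lay within 1.1 kcal/mol of the barrier at B3LYP-D3(BJ)/def2-SVP; on a next step of the class allow for as much. On this step itself 62.4 kcal/mol with the median added gives 61.8 kcal/mol, 1.0 kcal/mol from the 62.8 kcal/mol at B3LYP-D3(BJ)/def2-SVP: within that allowance; the allowance is the longer of the span's two sides, so a step beyond the span's nearer end can still lie within the allowance; taken as it is, the barrier at B3LYP/def2-SVP misses that at B3LYP-D3(BJ)/def2-SVP by 0.4 kcal/mol; this step is itself among the 101 steps counted.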